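`C/[N+:2]([CH2-:9])=[CH:6]/C.c1cncc([C:1]#[CH:7])c1>>C[N:2]1[CH2:9][C:1](c2cccnc2)=[CH:7][C@@H:6]1C`

`C/[N+:2]([CH2-:9])=[CH:6]/C.Cl[C:1]#[CH:7]>>C[N:2]1[CH2:9][C:1](Cl)=[CH:7][C@H:6]1C`

Taken from left to right as drawn, the one reaction is a 1,3-dipolar cycloaddition of an azomethine ylide to an alkyne and so is the other.

The 3-pyridyl member and the chloro member start from the same azomethine ylide on the left-hand side. Its N2 carries a methyl group, is double-bonded to C6 and single-bonded to C9, the methylene end. C6 bears a methyl group and a hydrogen. As drawn, N2 has the formal positive charge and C9 the formal negative charge. Beside the ylide stands a terminal alkyne, with C1 triple-bonded to C7 and a hydrogen on C7. The right-hand side of each member is one neutral molecule, built around a five-membered ring of N2, C9, C1, C7 and C6. Two bonds are new there: C6-C7 and C9-C1. No connection between atoms is lost. C6-N2 drops to a single bond, and C7-C1 drops to a double bond. The formal charges on N2 and C9 are gone. The one group that is changed sits directly on C1, an atom whose bonds change, on both sides of the reaction. In the 3-pyridyl member it is a pyridine ring, joined to C1 through a ring carbon. In the chloro member it is a chlorine atom.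

Reaction energies are ranked with their signs, the more negative being the lower, and not ranked at 1.0 kcal/mol or less apart; the level B3LYP-D3(BJ)/def2-SVP and electronic energy are common to the four reaction energies; either member's reaction energy is a difference between the separate, relaxed molecules of the two sides: right-hand side less left-hand side; the structures of reactants and products were optimised once, in the gas phase, and both media use them. In the gas phase, -84.4 kcal/mol is computed as the reaction energy of the 3-pyridyl member, -91.4 kcal/mol as that of the chloro member; the two differ by 7.0 kcal/mol, with the chloro member the lower. For the reaction energy in a conductor-like polarizable continuum model of acetonitrile the calculation returns -81.9 kcal/mol for the 3-pyridyl member and -89.1 kcal/mol for the chloro member, so that the chloro member lies 7.2 kcal/mol lower. Run the chloro member's reaction forwards and the 3-pyridyl member's backwards, on paper: the energy of that exchange is the chloro member's reaction energy less the 3-pyridyl member's. From the gas phase to the conductor-like model of acetonitrile, +2.5 kcal/mol is the shift of the 3-pyridyl member's reaction energy and +2.3 kcal/mol that of the chloro member's; the difference between the two changes by 0.2 kcal/mol, from -7.0 kcal/mol to -7.2 kcal/mol. For this class the count runs over 545 pairs, which draw on 374 reactions: a reaction energy shifts by 4.2 kcal/mol in the median, a difference by 0.8 kcal/mol (sizes only); eight in ten differences change by 1.5 kcal/mol at most; of 468 pairs with a lower member in the gas phase, that member is still the lower in the conductor-like model of acetonitrile in 444, the other one in none, and the call is too close in 24; that count includes this pair. If the pair is a new one of this class, no correction is applied: the difference in the gas phase is taken over in the conductor-like model of acetonitrile, and eight times out of ten that misses by 1.5 kcal/mol or less; the lower member stays the lower in 444 of 468 pairs that can be ranked; for a single reaction energy the median shift is 4.2 kcal/mol, two times the difference's 0.8 kcal/mol or more; the accuracy of the continuum model is not what these counts test. This pair: a change of 0.2 kcal/mol in the difference, within the 1.5 kcal/mol that covers eight pairs in ten; the chloro member stays the lower member, in the gas phase and in the conductor-like model of acetonitrile.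

How often such an estimate holds was counted on some computed cases of the class; for further cases it may hold less often.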